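The reactant end of the path holds two molecules, read here as drawn. The reaction is `C[Si](C)(C)[CH:5]=[N+:3]=[N-:6].C[C:4]#[C:2]C(F)F>>C[Si](C)(C)[C@H:5]1[N:3]=[N:6][C:2](C(F)F)=[C:4]1C`. In `C[Si](C)(C)[CH:5]=[N+:3]=[N-:6]`, C5 carries a hydrogen and a silicon atom with three methyl groups, and it is joined by a double bond to N3. N3 bears a formal positive charge and is joined by a double bond to the terminal atom N6, which bears a formal negative charge. In `C[C:4]#[C:2]C(F)F`, C4 and C2 are joined by a triple bond; C4 carries a methyl group and C2 a difluoromethyl group. The product `C[Si](C)(C)[C@H:5]1[N:3]=[N:6][C:2](C(F)F)=[C:4]1C` holds a ring of five atoms, made up of C5, N3, N6, C2 and C4, and N3 and N6 carry no formal charge there.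

As drawn, from left to right, this step is a 1,3-dipolar cycloaddition of a diazo compound to an alkyne.

Two bonds form: C5-C4 joins the carbon of the diazo unit to the alkyne carbon with the methyl group, and N6-C2 joins the terminal nitrogen to the alkyne carbon with the difluoromethyl group. C5-N3 drops to a single bond, and C4-C2 is drawn as a double bond in the product. C5 keeps its hydrogen and its silicon atom and has four different neighbours in the ring as drawn.

Energies are given in electronic energy at B3LYP-D3(BJ)/def2-SVP in the gas phase and a barrier is counted from the complex of the two partners, unless something else is named. Charges are IAO charges and bond orders are Wiberg bond orders in the IAO basis. Along the path, attention goes to the two pairs of atoms that become bonded, C5 with C4 and N6 with C2. Near the start of the stretch, how far apart do these pairs stand, and at what energy? At 3% of the stretch of the path in which the bonds change, the electronic energy at B3LYP-D3(BJ)/def2-SVP in the gas phase is 13.1 kcal/mol above the complex of the two partners, with C5-C4 at 2.63 Å (bond order 0.08), N6-C2 at 2.56 Å (0.06).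

At the transition state the reacting atoms C5, N3, N6, C2 and C4 form a ring of five atoms. Where does the transition state lie? 31% of the stretch of the path in which the bonds change lies before the transition state. Judged by how far the bond changes have come at the transition state, 26% on average (under 40% early, over 60% late), the transition state is early; the per cent of the stretch says where it lies on the way, which is another measure. The path has a single stage.

How high is the barrier? The calculation gives a barrier that comes to 20.2 kcal/mol in electronic energy above the complex of the two partners at B3LYP-D3(BJ)/def2-SVP in the gas phase. Beside it stands a barrier that comes to 21.7 kcal/mol in electronic energy above the complex of the two partners at ωB97M-V/def2-TZVP//B3LYP-D3(BJ)/def2-SVP in the gas phase.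

What are the lengths and bond orders of C5-C4 and N6-C2 on the far side of the transition state? At 51% of the stretch of the path in which the bonds change, the electronic energy at B3LYP-D3(BJ)/def2-SVP in the gas phase is 11.8 kcal/mol above the complex of the two partners, with C5-C4 at 1.96 Å (bond order 0.66), N6-C2 at 2.04 Å (0.56). The path goes on beyond the point at 51% of that stretch: the energy there is still 63.1 kcal/mol above the minimum at the product end of the path. The step comes with a -51.3 kcal/mol reaction energy in electronic energy between the minima at the two ends of the path at B3LYP-D3(BJ)/def2-SVP in the gas phase.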